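Student: When somebody quotes "the barrier" of this rearrangement, which number do they mean?

Tutor: Start with the structures as drawn. The reactant `C/[CH:8]=[CH:7]/[CH2:3][CH2:1]/[CH:5]=[CH:4]/CO` is an open chain with two double bonds, C8-C7 and C5-C4, joined through the two methylene carbons C3 and C1. C8 carries a methyl group and C4 carries a hydroxymethyl group. In the product `C[C@H:8]([CH:7]=[CH2:3])[C@@H:4](CO)[CH:5]=[CH2:1]` the bond C8-C4 forms and the bond C3-C1 breaks. C7-C3 rises to a double bond and C1-C5 rises to a double bond. C8-C7 drops to a single bond and C5-C4 drops to a single bond. The reacting atoms form a ring of six atoms at the transition state, and its shape is a boat.

What would one say from the drawings alone? The forecaster reasoned that the product should be somewhat less stable because its double bonds carry fewer substituents than those of the reactant. It expected a reaction energy on the mildly positive side. For the barrier, the forecaster reasoned that a boat should cost more than a chair arrangement of the same atoms. It thought that the methyl and hydroxymethyl groups would add only a small further cost.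

Now an energy is needed, and with it a convention: the level is ωB97M-V/def2-TZVP//B3LYP-D3(BJ)/def2-SVP in the gas phase and the energies are given in electronic energy, unless something else is named; a barrier is counted from the reactant at its lowest located minimum. The saddle point then stands at a barrier of 50.1 kcal/mol in electronic energy above the reactant at its lowest located minimum at ωB97M-V/def2-TZVP//B3LYP-D3(BJ)/def2-SVP in the gas phase. The blind forecast of 40.0 kcal/mol for the barrier in electronic energy above the reactant at its lowest located minimum at ωB97M-V/def2-TZVP//B3LYP-D3(BJ)/def2-SVP in the gas phase was 10.1 kcal/mol too low. For the balance between the two sides, the calculation finds a 2.1 kcal/mol reaction energy in electronic energy between the separate, relaxed molecules of the two sides at ωB97M-V/def2-TZVP//B3LYP-D3(BJ)/def2-SVP in the gas phase. On that balance, the blind forecast of 3.0 kcal/mol for the reaction energy in electronic energy between the separate, relaxed molecules of the two sides at ωB97M-V/def2-TZVP//B3LYP-D3(BJ)/def2-SVP in the gas phase was 0.9 kcal/mol too high, which counts as a hit.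

That was the bare electronic energy. The same saddle point can be quoted in other kinds of energy, so walk through them one at a time. With the vibrations' ground-state contribution, going from electronic energy to electronic energy with zero-point energy at B3LYP-D3(BJ)/def2-SVP in the gas phase lowers the barrier, counted from the reactant at its lowest located minimum, by 1.5 kcal/mol. One step on, going from electronic energy to enthalpy at B3LYP-D3(BJ)/def2-SVP in the gas phase lowers the barrier, counted from the reactant at its lowest located minimum, by 2.0 kcal/mol. With the harmonic entropy included, the computed value is a barrier of 50.7 kcal/mol in free energy (harmonic, 1 atm) above the reactant at its lowest located minimum at ωB97M-V/def2-TZVP//B3LYP-D3(BJ)/def2-SVP in the gas phase.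

The treatment of low modes after Grimme gives each vibration an entropy between that of a harmonic oscillator and that of a free rotor, the softer the vibration the closer to the rotor, while zero-point energy and enthalpy stay harmonic. Under that treatment, going from electronic energy to free energy (low modes after Grimme, 1 atm) at B3LYP-D3(BJ)/def2-SVP in the gas phase moves the barrier, counted from the reactant at its lowest located minimum, by 0.2 kcal/mol, which counts as about the same. Changing the standard state as well leaves us with a barrier of 49.8 kcal/mol in free energy (low modes after Grimme, 1 M) above the reactant at its lowest located minimum at ωB97M-V/def2-TZVP//B3LYP-D3(BJ)/def2-SVP in the gas phase.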